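`CC(C)/[CH:3]=[S+:8]/[O-:6].CS[C:2](C)=[CH2:1]`

The ring in which the bonds change holds five atoms, C3, S8, O6, C1 and C2, and the methylthio member draws it as `CC(C)/[CH:3]=[S+:8]/[O-:6].CS[C:2](C)=[CH2:1]>>CS[C@:2]1(C)[C@@H:3](C(C)C)[S:8][O:6][CH2:1]1`. The methoxy member differs by one group: `CC(C)/[CH:3]=[S+:8]/[O-:6].CO[C:2](C)=[CH2:1]>>CO[C@@:2]1(C)[C@H:3](C(C)C)[S:8][O:6][CH2:1]1`. In each reaction C3 carries an isopropyl group and is joined by a double bond to S8, which bears the formal positive charge, while O6 bears the formal negative charge. The alkene partner brings its methylene end C1 and its substituted carbon C2. C3-C2 forms and O6-C1 forms, and these two new bonds close the ring. C3-S8 drops to a single bond, and C2-C1 drops to a single bond.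

The one change sits on C2, an atom that gains a bond. Beside its methyl group, C2 carries the methoxy group in one member and the methylthio group in the other, so the atom attached to C2 is oxygen in one case and sulfur in the other. Two questions are open. How high is the barrier with each group? And what does the exchange do at the transition state, to C3-C2 at the changed carbon and then to O6-C1 at the methylene end?

For the energies, here the level is ωB97M-V/def2-TZVP//B3LYP-D3(BJ)/def2-SVP in the gas phase, energies are told in electronic energy and a barrier is measured from the separated molecules, save where something else is named. With the group on C2 exchanged, from the methoxy member to the methylthio member the barrier in electronic energy above the separated molecules at ωB97M-V/def2-TZVP//B3LYP-D3(BJ)/def2-SVP in the gas phase goes down by 7.8 kcal/mol, from 29.9 kcal/mol to 22.1 kcal/mol.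

Now the two transition states, each of them endo. Endo and exo go by the alkene's methyl group here, and not by its ether or thioether group. Bond orders are Wiberg bond orders in the IAO basis, at B3LYP-D3(BJ)/def2-SVP. Does C3-C2, the bond at the changed carbon, run ahead of O6-C1 in either member? O6-C1 and C3-C2 are about equally far along at the transition state of the methylthio member, and at the transition state of the methoxy member, O6-C1 and C3-C2 are about equally far along. Set beside each other, the two members are about the same in the mean share of their change in bond order that the two forming bonds have made, the share of its change in bond order that C3-C2 has made, the share of its change in bond order that O6-C1 has made and the synchronicity, all at the transition state.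

Where does the step end? Once the ring is closed, the reaction energy in electronic energy between the separate, relaxed molecules of the two sides at ωB97M-V/def2-TZVP//B3LYP-D3(BJ)/def2-SVP in the gas phase for the methylthio member, -32.2 kcal/mol, is lower than that for the methoxy member, -26.6 kcal/mol. A last look returns to the barriers: the barrier in electronic energy above the separated molecules at B3LYP-D3(BJ)/def2-SVP in the gas phase for the methylthio member, 10.3 kcal/mol, is lower than that for the methoxy member, 17.2 kcal/mol.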